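`C[c:8]1[n:10][n:4][cH:9][n:11][n:3]1.CC[C:6](C(=O)OC)=[CH2:1]>>CC[C@@:6]1(C(=O)OC)[C@@:8]2(C)[N:10]=[N:4][C@H:9]([N:11]=[N:3]2)[CH2:1]1`

`C[c:8]1[n:10][n:4][cH:9][n:11][n:3]1.COC[C:6](C(=O)OC)=[CH2:1]>>COC[C@@:6]1(C(=O)OC)[C@@:8]2(C)[N:10]=[N:4][C@H:9]([N:11]=[N:3]2)[CH2:1]1`

The two reactions shown share their class: either one, taken from left to right as drawn, is a Diels-Alder reaction of an azine with an alkene or allene.

Single change between the two: the ethyl member has an ethyl group on C6 where the methoxymethyl member has a methoxymethyl group. Left-hand side of each reaction: two separate molecules. One is the same azine in both, a six-membered ring of two carbons and four nitrogens. Its ring atoms run C8, N10, N4, C9, N11, N3, with a methyl group on C8 and a hydrogen on C9. The other is the alkene: C6 is double-bonded to the methylene end C1 and also carries the ester group and the varied group. Right-hand side of each: one bicyclic molecule, with C8 and C9 as bridgeheads and N10-N4, N3-N11 and C6-C1 as the three bridges. Two bonds form, the same in both members: C8-C6 and C9-C1. C6-C1 drops to a single bond. N10-N4 and N3-N11 are double bonds on the right, while C8-N10, C8-N3, C9-N4 and C9-N11 are single bonds there. The varied group stands directly on C6 on both sides: an alkene carbon on the left, a ring carbon bonded to C8 and C1 on the right. Within the ethyl group, a methylene on C6 carries a methyl end. Within the methoxymethyl group, a methylene on C6 carries the oxygen, and the oxygen carries a methyl end.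

The structures of reactants and products were optimised once, at B3LYP-D3(BJ)/def2-SVP, and their harmonic frequencies come from that level too; what is compared throughout is the reaction energy at B3LYP-D3(BJ)/def2-SVP in the gas phase; reaction energies are ranked with their signs, the more negative being the lower, and not ranked at 1.0 kcal/mol or less apart; one definition serves both members: right-hand side less left-hand side, taken between the separate, relaxed molecules of the two sides; zero-point correction means adding, for each molecule, the energy that its harmonic vibrations keep at absolute zero.

In electronic energy the reaction energy of the ethyl member is -18.6 kcal/mol and that of the methoxymethyl member -19.9 kcal/mol; the methoxymethyl member's reaction energy is the lower of the two, by 1.3 kcal/mol.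

In the zero-point-corrected energy, -14.4 kcal/mol is computed as the reaction energy of the ethyl member, -15.6 kcal/mol as that of the methoxymethyl member: a difference of 1.2 kcal/mol, and the methoxymethyl member lies lower.

The difference, the methoxymethyl member's reaction energy less the ethyl member's, is what a formal exchange would cost or give: the methoxymethyl member's reaction forwards together with the ethyl member's backwards.

Between electronic energy and the zero-point-corrected energy the shifts in reaction energy are +4.2 kcal/mol for the ethyl member, +4.3 kcal/mol for the methoxymethyl member; that takes the difference from -1.3 kcal/mol to -1.2 kcal/mol: a change of 0.1 kcal/mol.

Within the class (319 counted pairs from 277 reactions), a reaction energy shifts by 4.3 kcal/mol in the median, a difference by 0.3 kcal/mol (sizes only); eight in ten differences change by 0.6 kcal/mol at most; a lower member is named in electronic energy in 233 pairs; in the zero-point-corrected energy that member stays lower in 214, gives way in none, and the call is too close in 19; the pairs counted for the class include this pair.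

For a pair of the class that was not counted, carry the difference in electronic energy over unchanged; eight times out of ten the difference in the zero-point-corrected energy lies within 0.6 kcal/mol of that; the lower member stays the lower in 214 of 233 pairs that can be ranked; one reaction energy alone shifts by 4.3 kcal/mol in the median, at least double the 0.3 kcal/mol of a difference; agreement between the two settings is counted; the accuracy of the harmonic treatment is a separate matter.

For this pair the rule is off by 0.1 kcal/mol, a miss within the 0.6 kcal/mol that covers eight pairs in ten; and the methoxymethyl member keeps the lower reaction energy from electronic energy to the zero-point-corrected energy.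

How often such an estimate holds was counted on some computed cases of the class; for further cases it may hold less often.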